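Start with what the forecaster could see, and what it could not. It saw the structures, the bonds that change, the level and the medium; it saw no number of the calculation. You now get the same view: `Clc1cccc([C:5]#[N+:3][O-:4])c1.CO[C:1]#[CH:8]>>CO[c:1]1[o:4][n:3][c:5](-c2cccc(Cl)c2)[cH:8]1`. The step drawn here, read from left to right, is a 1,3-dipolar cycloaddition of a nitrile oxide to an alkyne. Partner A is `[O-:4][N+:3]#[C:5]c1cccc(Cl)c1`, which bears N3, O4 and C5, and partner B is `[CH:8]#[C:1]OC`, which bears C1 and C8.

What can you read off the drawing? In partner A, C5 carries the chlorophenyl ring and a triple bond to N3, and N3 carries O4. N3 is drawn with a positive charge and O4 with a negative one. In partner B, C1 bears the methoxy group, C8 bears the hydrogen, and a triple bond joins the two. Two bonds form, C5-C8 and O4-C1, and the product has a five-membered ring of C1, O4, N3, C5 and C8.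

So what would somebody predict from these structures alone? The forecaster reasoned that the methoxy group would act as a strong donor and make C8 the nucleophilic end of the alkyne. It reasoned that C5 would be the electrophilic end of the other partner, and that the two ends would match well. The forecaster judged that this good pairing would keep the barrier on the low side. It thought that the methoxy group would also slow the approach of O4 to C1, and that O4-C1 would stay the longer forming bond. Both partners should have to bend, so the forecaster expected moderately long forming bonds. The forecaster concluded that the transition state would be early, with both distances still remote from those of the finished ring.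

Now the calculation takes over. How many stages does the path have? The path runs in one stage.

Where do the forming bonds stand at the saddle point? The optimised structure has a C5-C8 distance of 2.16 Å at the transition state. The forecast of 2.20 Å for C5-C8 proved 0.04 Å too long, which counts as a hit. Set that beside a C5-C8 distance of 1.43 Å at the product end of the path.

Turn to the oxygen end of the new ring. Here the saddle point shows an O4-C1 distance of 2.71 Å at the transition state. The forecast of 2.50 Å for O4-C1 proved 0.21 Å too short. Now compare an O4-C1 distance of 1.34 Å at the product end of the path.

Distances are one measure; what about the electrons? Bond orders are Wiberg bond orders in the IAO basis and charges are IAO charges, at B3LYP-D3(BJ)/def2-SVP. For the forming bonds the saddle point has a bond order of 0.28 for C5-C8 at the transition state and a bond order of 0.12 for O4-C1. Inside the partners you find a bond order of 1.40 for N3-O4, a bond order of 2.08 for C5-N3 and a bond order of 2.47 for C8-C1.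

How far have the new bonds come? C5-C8 has made 23% of its change in bond order, and O4-C1 has made 11% of its change in bond order. On average the two forming bonds stand at 17% of their change in bond order. The blind forecast that the transition state would be early holds: this is an early transition state.

Next you need energies, and with them a convention. The level is ωB97M-V/def2-TZVP//B3LYP-D3(BJ)/def2-SVP in the gas phase, the energies are given in electronic energy and a barrier is counted from the complex of the two partners, unless something else is named.

Which pair of orbitals lies closest? Partner B offers the HOMO of partner B at -6.6 eV at B3LYP-D3(BJ)/def2-SVP, and partner A offers the LUMO of partner A at -1.8 eV at B3LYP-D3(BJ)/def2-SVP. The other pairing uses the HOMO of partner A at -6.7 eV at B3LYP-D3(BJ)/def2-SVP and the LUMO of partner B at 1.3 eV at B3LYP-D3(BJ)/def2-SVP. The gap from the HOMO of partner B to the LUMO of partner A at B3LYP-D3(BJ)/def2-SVP, 4.8 eV, is smaller than the gap from the HOMO of partner A to the LUMO of partner B at B3LYP-D3(BJ)/def2-SVP, 8.0 eV.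

What does it cost to bend the partners into their saddle-point shapes? The electronic distortion energy of partner A at B3LYP-D3(BJ)/def2-SVP in the gas phase, 15.8 kcal/mol, is larger than that of partner B, 5.5 kcal/mol. Against that cost stands an electronic interaction energy of -13.4 kcal/mol between the two distorted partners at the transition state at B3LYP-D3(BJ)/def2-SVP in the gas phase. The 15.8 kcal/mol of electronic energy to distort partner A, the 5.5 kcal/mol of electronic energy to distort partner B and the electronic interaction energy of -13.4 kcal/mol between them add up to the barrier of 7.9 kcal/mol in electronic energy above the separated molecules at B3LYP-D3(BJ)/def2-SVP in the gas phase. Beside that stands a barrier that comes to 14.9 kcal/mol in electronic energy above the complex of the two partners at B3LYP-D3(BJ)/def2-SVP in the gas phase. Keep basis-set superposition in mind: with a double-zeta basis, partners that sit close use each other's basis functions, so the complex and the saddle point both come out a few kcal/mol too low relative to the separated molecules.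

And what separates the two ends of the path? The calculation reports a reaction energy that comes to -90.2 kcal/mol in electronic energy between the minima at the two ends of the path at ωB97M-V/def2-TZVP//B3LYP-D3(BJ)/def2-SVP in the gas phase.

Last comes the height of the climb. The saddle point stands at a barrier that comes to 18.6 kcal/mol in electronic energy above the complex of the two partners at ωB97M-V/def2-TZVP//B3LYP-D3(BJ)/def2-SVP in the gas phase. The blind forecast of 12.0 kcal/mol for the barrier in electronic energy above the complex of the two partners at ωB97M-V/def2-TZVP//B3LYP-D3(BJ)/def2-SVP in the gas phase proved 6.6 kcal/mol too low.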